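`C/[CH:3]=[CH:9]/C(=[OH+])[C:5](C(F)(F)F)=[CH2:6]`

The bond to make is C6-C3, and nothing is broken outright: C6-C5 drops to a single bond and C9-C3 drops to a single bond, as drawn in `C/[CH:3]=[CH:9]/C(=[OH+])[C:5](C(F)(F)F)=[CH2:6]>>C[C@@H:3]1[CH2:6][C+:5](C(F)(F)F)C(O)=[CH:9]1`. As drawn, from left to right, this step is a Nazarov cyclisation. The reactant is a ketone with a proton on its oxygen, and the formal positive charge stands on that oxygen. The carbonyl carbon carries an alkenyl arm on each side. On one side it is bonded to C9, which bears one hydrogen and is doubly bonded to C3. C3 bears one hydrogen and a methyl group, and the C9-C3 double bond is drawn trans. On the other side the carbonyl carbon is bonded to C5, which bears a trifluoromethyl group and no hydrogen. C5 is doubly bonded to C6, a bare methylene end. Read along the backbone, the atoms run C3, C9, carbonyl carbon, C5, C6, a chain of five carbons with C3 and C6 at its two ends. In the product the new C6-C3 bond closes a five-membered carbon ring. C3 is now a stereocentre, bearing the methyl group, one hydrogen, C9 and C6. C6 is a ring methylene. C5 bears the trifluoromethyl group and now the formal positive charge. The oxygen is a hydroxyl group, on a ring carbon that is doubly bonded to C9. Both barriers are electronic energies in the gas phase, counted from the reactant at its lowest located minimum, on geometries from B3LYP-D3(BJ)/def2-SVP. From B3LYP-D3(BJ)/def2-SVP to B3LYP-D3(BJ)/def2-TZVP this step's barrier goes from 23.4 kcal/mol to 22.8 kcal/mol: by -0.6 kcal/mol. For that change the class's median is -0.4 kcal/mol over 130 steps computed alike; eight of ten lie between -1.5 kcal/mol and +0.2 kcal/mol; this step lies inside that span. Between B3LYP-D3(BJ)/def2-SVP and B3LYP-D3(BJ)/def2-TZVP the class's median move is small, -0.4 kcal/mol: on a next step of this class computed alike it is the allowance that counts: 1.1 kcal/mol around the barrier at B3LYP-D3(BJ)/def2-SVP with the median added, as in eight of ten or more of these steps. On this step itself 23.4 kcal/mol with the median added gives 23.0 kcal/mol, 0.2 kcal/mol from the 22.8 kcal/mol at B3LYP-D3(BJ)/def2-TZVP: within that allowance; with nothing added the two barriers lie 0.6 kcal/mol apart; this step is itself among the 130 steps counted.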